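Someone who sees only the structures can read the atoms, the bonds and the formal charges as drawn, and can read no energy and no length. The step as drawn is `C[N:8]=[N+:6]=[N-:3].Fc1c(F)c(F)c([C:7]#[CH:9])c(F)c1F>>C[n:8]1[n:6][n:3][c:7](-c2c(F)c(F)c(F)c(F)c2F)[cH:9]1`.

The step drawn here, read from left to right, is a 1,3-dipolar cycloaddition of an azide to an alkyne.

Partner A is `C[N:8]=[N+:6]=[N-:3]`, which bears N3, N6 and N8, and partner B is `[CH:9]#[C:7]c1c(F)c(F)c(F)c(F)c1F`, which bears C7 and C9.

In partner A the methyl group stands on N8, N6 is the central nitrogen with a formal positive charge, and N3 is the end nitrogen with a formal negative charge. In partner B the triple bond joins C7 to C9, C7 bears the pentafluorophenyl ring and C9 bears a hydrogen. In the product N8-C9 and N3-C7 are new bonds, and the five atoms N8, N6, N3, C7 and C9 close a ring.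

From these structures the forecaster reasoned that the barrier would depend on the distortion of both partners and on the overlap of their frontier orbitals. It reasoned that the five fluorine atoms would lower the empty orbital of the alkyne and that this should help its interaction with the filled orbital of the azide. The forecaster thought that the barrier would sit slightly below that of an unactivated alkyne, and it judged that the distortion cost would remain the main expense. The forecaster mistook N3 for the more nucleophilic nitrogen, which in an azide is the substituted one, here N8, and reasoned from this that the N3-C7 distance should be shorter than N8-C9. The forecaster pictured both bonds at a comparable stage of formation, so the saddle point should sit centrally along the path.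

The structure of the saddle point comes first. The optimised geometry has a single imaginary frequency of 428i cm-1. The path runs in one stage. At the methyl end of the azide, the saddle point has an N8-C9 distance of 2.08 Å at the transition state. The forecast of 2.26 Å for N8-C9 was 0.18 Å too long. At the open end of the azide, the structure shows an N3-C7 distance of 2.31 Å. The forecast of 2.15 Å for N3-C7 was 0.16 Å too short. For scale, the finished ring has an N8-C9 distance of 1.35 Å at the product end of the path and an N3-C7 distance of 1.37 Å. Of the stretching of the two forming bonds in the imaginary mode, N8-C9 makes up 49%, and of the stretching of the two forming bonds in the imaginary mode, N3-C7 makes up 51%.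

How far have the bonds come at this point? The bond orders are of Wiberg's kind, in the IAO basis and the charges are IAO charges, at B3LYP-D3(BJ)/def2-SVP. The saddle point has N8-C9 with a bond order of 0.33 at the transition state and N3-C7 with a bond order of 0.25. Among the bonds of the two partners, the structure keeps N8-N6 with a bond order of 1.44, N6-N3 with a bond order of 2.17 and C9-C7 with a bond order of 2.49. N8-C9 stands at 25% of its change in bond order, and N3-C7 stands at 19% of its change in bond order. On average the two forming bonds stand at 22% of their change in bond order. The blind forecast that the transition state would be central does not hold: the saddle point is early.

What passes between the partners on the way up? Partner A has given up 0.07 e of charge at the transition state, and partner B has taken up 0.07 e of charge at the transition state. At the methyl end of the azide, the charge passes from -0.28 e on N8 at the reactant end of the path to -0.18 e on N8 at the transition state. At the open end, it passes from -0.21 e on N3 at the reactant end of the path to -0.15 e on N3 at the transition state.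

Which pair of frontier orbitals lies closer? Partner A has the HOMO of partner A at -7.0 eV at B3LYP-D3(BJ)/def2-SVP and the LUMO of partner A at -0.8 eV at B3LYP-D3(BJ)/def2-SVP. Partner B has the HOMO of partner B at -7.2 eV at B3LYP-D3(BJ)/def2-SVP and the LUMO of partner B at -1.8 eV at B3LYP-D3(BJ)/def2-SVP. Across the two partners, the gap from the HOMO of partner B to the LUMO of partner A at B3LYP-D3(BJ)/def2-SVP, 6.4 eV, is larger than the gap from the HOMO of partner A to the LUMO of partner B at B3LYP-D3(BJ)/def2-SVP, 5.2 eV.

What remains is the price of reaching this structure. What follows is electronic energy at ωB97M-V/def2-TZVP on geometries from B3LYP-D3(BJ)/def2-SVP in the gas phase wherever nothing else is named, with each barrier counted from the complex of the two partners. A first figure is a barrier in electronic energy above the complex of the two partners at B3LYP-D3(BJ)/def2-SVP in the gas phase that comes to 18.4 kcal/mol. The cost splits into the bending of each partner and the attraction between them. The 16.8 kcal/mol of electronic energy to distort partner A, the 8.3 kcal/mol of electronic energy to distort partner B and the electronic interaction energy of -11.6 kcal/mol between them add up to the barrier of 13.5 kcal/mol in electronic energy above the separated molecules at B3LYP-D3(BJ)/def2-SVP in the gas phase. The depth of the complex is no sharp number here: in a double-zeta basis close partners borrow each other's basis functions, and that lowers both the complex and the transition state by a few kcal/mol against the separated molecules. Of the two partners, the electronic distortion energy of partner A at B3LYP-D3(BJ)/def2-SVP in the gas phase, 16.8 kcal/mol, is larger than that of partner B, 8.3 kcal/mol.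

The medium is the next question. Going from the gas phase to a conductor-like polarizable continuum model of acetonitrile at B3LYP-D3(BJ)/def2-SVP, in electronic energy, raises the barrier, counted from the separated molecules, by 1.2 kcal/mol. Going from the gas phase to the SMD (solvation model based on density) continuum model of acetonitrile at B3LYP-D3(BJ)/def2-SVP, in electronic energy, moves the barrier, counted from the separated molecules, by 0.0 kcal/mol, which counts as about the same.

Between the two ends of the path stands a reaction energy in electronic energy between the minima at the two ends of the path at ωB97M-V/def2-TZVP//B3LYP-D3(BJ)/def2-SVP in the gas phase that comes to -71.9 kcal/mol.

The climb from the complex itself remains. The calculation gives a barrier in electronic energy above the complex of the two partners at ωB97M-V/def2-TZVP//B3LYP-D3(BJ)/def2-SVP in the gas phase that comes to 22.3 kcal/mol. The blind forecast of 25.0 kcal/mol for the barrier in electronic energy above the complex of the two partners at ωB97M-V/def2-TZVP//B3LYP-D3(BJ)/def2-SVP in the gas phase was 2.7 kcal/mol too high.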